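Before any number, what do the structures themselves say? Start with the drawing: `CCC[C:3]#[N+:4][S-:5].C[C:7](C)=[N:8]C(F)(F)F>>CCC[C:3]1=[N:4][S:5][N:8](C(F)(F)F)[C:7]1(C)C`. A propyl group sits on C3. C3 is bonded to N4, which carries the formal positive charge, and S5 at the end of that chain carries the formal negative charge. On the other partner, C7 bears two methyl groups and N8 bears a trifluoromethyl group. The step drawn here, read from left to right, is a 1,3-dipolar cycloaddition of a nitrile sulfide to an imine. This way round is one of two ways in which these two partners could add; calculation alone does not settle which way such partners take in an experiment.

What must change? C3-C7 forms and S5-N8 forms. C7-N8 drops to a single bond, and C3-N4 is drawn triple on the left and double on the right. The product as drawn holds a five-membered ring.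

What has to be known now is how high the saddle point between these two ends lies. And which height is meant: how many numbers can one saddle point carry, and how far apart do they stand? A convention has to come in here: energies are given in electronic energy at ωB97M-V/def2-TZVP//B3LYP-D3(BJ)/def2-SVP in the gas phase and a barrier is counted from the separated molecules, unless something else is named. On that convention the calculation gives a 17.7 kcal/mol barrier at ωB97M-V/def2-TZVP//B3LYP-D3(BJ)/def2-SVP in the gas phase, in electronic energy, above the separated molecules.

Is that bare figure the whole answer? Zero-point energy is the energy of vibration that a molecule keeps even at absolute zero. With that term included, the step has an 18.8 kcal/mol barrier at ωB97M-V/def2-TZVP//B3LYP-D3(BJ)/def2-SVP in the gas phase, in electronic energy with zero-point energy, above the separated molecules.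

Enthalpy is the next term to test. The same saddle point now stands at an 18.1 kcal/mol barrier at ωB97M-V/def2-TZVP//B3LYP-D3(BJ)/def2-SVP in the gas phase, in enthalpy, above the separated molecules. Going from electronic energy to enthalpy at B3LYP-D3(BJ)/def2-SVP in the gas phase moves the barrier, counted from the separated molecules, by 0.4 kcal/mol: the two values count as about the same.

What does the move to free energy do? The calculation puts the step at a 32.9 kcal/mol barrier at ωB97M-V/def2-TZVP//B3LYP-D3(BJ)/def2-SVP in the gas phase, in free energy (harmonic, 1 atm), above the separated molecules. Going from electronic energy to free energy (harmonic, 1 atm) at B3LYP-D3(BJ)/def2-SVP in the gas phase raises the barrier, counted from the separated molecules, by 15.2 kcal/mol.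

Does that figure hang on how the vibrations are treated? A second treatment yields a 33.4 kcal/mol barrier at ωB97M-V/def2-TZVP//B3LYP-D3(BJ)/def2-SVP in the gas phase, in free energy (low modes after Grimme, 1 atm), above the separated molecules.

The standard state is the last choice to examine. The harmonic treatment then yields a 31.0 kcal/mol barrier at ωB97M-V/def2-TZVP//B3LYP-D3(BJ)/def2-SVP in the gas phase, in free energy (harmonic, 1 M), above the separated molecules, and the low modes after Grimme yield a 31.5 kcal/mol barrier at ωB97M-V/def2-TZVP//B3LYP-D3(BJ)/def2-SVP in the gas phase, in free energy (low modes after Grimme, 1 M), above the separated molecules.

Where does the step lead? The path ends with a reaction energy of -21.3 kcal/mol at ωB97M-V/def2-TZVP//B3LYP-D3(BJ)/def2-SVP in the gas phase, in electronic energy, between the minima at the two ends of the path. It also has a reaction energy of -10.4 kcal/mol at B3LYP-D3(BJ)/def2-SVP in the gas phase, in electronic energy, between the minima at the two ends of the path.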